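`C[C:5]#[N+:6][O-:8].C[C:1](c1ccc(OC(F)(F)F)cc1)=[S:3]`

The bonds of this step change in a ring of five reacting atoms at the saddle point, C5, N6, O8, C1 and S3, in the reaction `C[C:5]#[N+:6][O-:8].C[C:1](c1ccc(OC(F)(F)F)cc1)=[S:3]>>C[C:5]1=[N:6][O:8][C@@:1](C)(c2ccc(OC(F)(F)F)cc2)[S:3]1`. As drawn, from left to right, this step is a 1,3-dipolar cycloaddition of a nitrile oxide to a thiocarbonyl group.

On the left, `C[C:5]#[N+:6][O-:8]` is a chain of a methyl-bearing C5, N6 and O8, with a formal positive charge on N6 and a formal negative charge on O8. Its partner `C[C:1](=[S:3])c1ccc(OC(F)(F)F)cc1` has a methyl group and a benzene ring on C1, with a trifluoromethoxy group at the para position of that ring, and S3 is double-bonded to C1. Each end of the chain meets one atom of the thiocarbonyl group. Two bonds form, C5-S3 and O8-C1. S3-C1 drops to a single bond. C5-N6 is drawn triple on the left and double on the right. The formal charges of the left side are gone from the product `CC1=NO[C@@](C)(c2ccc(OC(F)(F)F)cc2)S1`.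

The saddle point and the minima on both sides were optimised at B3LYP-D3(BJ)/def2-SVP in the gas phase, and every other level here is a single point on those structures. How high is the saddle point at the level of the geometry? What do the other levels give on the same structures, and how far do their barriers differ from that value?

What follows is electronic energy at B3LYP-D3(BJ)/def2-SVP in the gas phase, with each barrier counted from the separated molecules, wherever nothing else is named. The calculation finds for the saddle point a barrier of 0.3 kcal/mol above the separated molecules, in electronic energy at B3LYP-D3(BJ)/def2-SVP in the gas phase. On the way in lies a minimum, and from it the saddle point stands at a barrier of 11.3 kcal/mol above the complex of the two partners, in electronic energy at B3LYP-D3(BJ)/def2-SVP in the gas phase. Counted from the complex of the two partners the barrier in electronic energy at B3LYP-D3(BJ)/def2-SVP in the gas phase is 11.0 kcal/mol higher than counted from the separated molecules. One caution: in a basis of this size each partner borrows the other's basis functions once the two are close, which lowers the complex and the transition state by a few kcal/mol against the separated molecules (basis-set superposition).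

The next level keeps the functional of the geometry's level and exchanges the basis set. Its single points give a barrier of 0.4 kcal/mol above the separated molecules, in electronic energy at B3LYP-D3(BJ)/6-31G(d)//B3LYP-D3(BJ)/def2-SVP in the gas phase. The same level places the saddle point at a barrier of 10.5 kcal/mol above the complex of the two partners, in electronic energy at B3LYP-D3(BJ)/6-31G(d)//B3LYP-D3(BJ)/def2-SVP in the gas phase. The third level keeps the basis set of the geometry's level and exchanges the functional. Here the saddle point comes out with a barrier of 0.4 kcal/mol above the separated molecules, in electronic energy at PBE0-D3(BJ)/def2-SVP//B3LYP-D3(BJ)/def2-SVP in the gas phase. This level also yields a barrier of 10.3 kcal/mol above the complex of the two partners, in electronic energy at PBE0-D3(BJ)/def2-SVP//B3LYP-D3(BJ)/def2-SVP in the gas phase.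

Now the far end of the path, the product against the two starting molecules. The level of the geometry gives a reaction energy that comes to -36.8 kcal/mol between the separate, relaxed molecules of the two sides, in electronic energy at B3LYP-D3(BJ)/def2-SVP in the gas phase. The single points with the other basis set yield a reaction energy that comes to -39.3 kcal/mol between the separate, relaxed molecules of the two sides, in electronic energy at B3LYP-D3(BJ)/6-31G(d)//B3LYP-D3(BJ)/def2-SVP in the gas phase. Those with the other functional arrive at a reaction energy that comes to -42.4 kcal/mol between the separate, relaxed molecules of the two sides, in electronic energy at PBE0-D3(BJ)/def2-SVP//B3LYP-D3(BJ)/def2-SVP in the gas phase.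

How far, then, does each barrier lie from the value at the geometry's own level? For the other basis set, with B3LYP-D3(BJ)/def2-SVP as the reference, B3LYP-D3(BJ)/6-31G(d)//B3LYP-D3(BJ)/def2-SVP moves the barrier, counted from the separated molecules, by no more than 0.1 kcal/mol, in electronic energy in the gas phase: the two values count as about the same. For the other functional, with B3LYP-D3(BJ)/def2-SVP as the reference, PBE0-D3(BJ)/def2-SVP//B3LYP-D3(BJ)/def2-SVP moves the barrier, counted from the separated molecules, by no more than 0.1 kcal/mol, in electronic energy in the gas phase: the two values count as about the same.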